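How high is the barrier of the step `C(=O)([c:3]1[c:13]2cc(C)c(Cl)c[c:1]2[n:6][c:10]([cH:9]1)[O:11][CH2:2][CH:5]=[CH2:8])Nc1sc2ccccc2n1>>[C:10]1([C@H:9]([CH2:8][CH:5]=[CH2:2])[C:3](C(=O)Nc2nc3c(s2)cccc3)=[c:13]2[c:1](=[N:6]1)cc(c(c2)C)Cl)=[O:11]`, and how long are C8-C9 and C2-O11 in the transition structure?

The forecaster thought that the allyl unit would shift onto C9 in one concerted move, inverted, and that C10 would end as a carbonyl carbon. In kind, the step is the Claisen rearrangement of an allyl aryl ether. In the reactant O11 links C10 to the allyl group through C2, and C9 carries a hydrogen. In the product C2 and O11 are no longer bonded, O11 is a carbonyl oxygen on C10, and C9 carries that hydrogen and the allyl group, attached through C8.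

The forecaster argued that an ordinary aryl allyl ether would pay for the loss of aromatic character in its ring. It reasoned that this substrate would be worse. The forecaster reasoned that C10-C9 would have mostly single-bond character, with C10 double-bonded to N6 and C9 to C3 in the best bonding picture. It thought that the shift would force the electrons into a quinoid arrangement with exocyclic double bonds at C1 and C13. Both rings should then lose their aromatic character. The forecaster reasoned that the product should be strongly uphill and that the transition state should feel part of that penalty. The carboxamide on C3 should change this only slightly, and the chlorine and methyl groups should be too remote to count. It expected a barrier clearly above that of the simple phenyl case. A strongly uphill step should have a late, dissociative transition state with a loosely held allyl unit. The forecaster expected C2-O11 to be well stretched and C8-C9 to be somewhat more advanced than in the phenyl case.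

The coordinates and energies were obtained with the neural network potential OrbMol v2. Gas-phase electronic energy is meant, measured from the starting minimum.

The step comes with a reaction energy of 27.7 kcal/mol from one end of the path to the other. The calculation yields a barrier that comes to 49.7 kcal/mol. The blind forecast of 45.0 kcal/mol for the barrier lies 4.7 kcal/mol under the calculated value. The path was followed from one initial conformer.

Now the bonds. GFN2-xTB supplied the bond orders, of Wiberg's kind. The two bonds drawn as forming and breaking come with a C8-C9 bond order of 0.39 in the transition structure and a C2-O11 bond order of 0.26. The allyl carbons carry a C5-C2 bond order of 1.54 and a C8-C5 bond order of 1.40. Around N6 the computation yields a C10-N6 bond order of 1.25 and a C1-N6 bond order of 1.44. O11 carries an O11-C10 bond order of 1.48. C3 carries a C9-C3 bond order of 1.28 and a C3-C13 bond order of 1.40.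

On the oxygen side, the optimised structures have C2-O11 of length 1.44 Å at the start of the path, set beside C2-O11 at 2.15 Å at the saddle. The guess of 2.30 Å for C2-O11 is 0.15 Å longer than the calculated value. On the ring-carbon side, the new bond comes with C8-C9 of length 1.56 Å at the product end of the path, set beside C8-C9 at 2.10 Å in the transition state. The forecast of 2.15 Å for C8-C9 is 0.05 Å longer than the calculated value. The potential was built to copy ωB97M-V/def2-TZVPD. The energy of the saddle point was lowered by three tenths of a kcal/mol, a correction fitted to DFT on related steps.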